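What could the forecaster see, and what not? It saw the two drawn molecules, the product, and the list of bonds that change. It saw no energy, no length and no charge from the calculation. To fix the names, partner A is `[CH:6]#[N+:8][CH2-:2]`, which bears C2, C6 and N8, and partner B is `C[C:7](C)=[CH:4]C=O`, which bears C4 and C7. The product `C[C:7]1(C)[CH2:2][N:8]=[CH:6][C@H:4]1C=O` contains a five-membered ring. As drawn, C2-C7 forms and C6-C4 forms, C7 carries two methyl groups, and C4 carries the aldehyde group.

From these structures the forecaster reasoned, probably mistakenly, that C2 should be the strongly nucleophilic end of partner A; in a simple nitrile ylide the more nucleophilic end is usually the nitrile carbon, here C6. It thought that the aldehyde group would pull electron density out of the alkene, so that C7 would be the natural place of attack. The forecaster judged that this electronic pairing should give a low barrier. It expected the two methyl groups on C7 to raise that barrier again, and it expected them to stretch the bond forming there. The forecaster still expected C2-C7 to be the shorter of the two forming bonds, since, following its premise about C2, it thought C6 the poorer nucleophile. The forecaster argued that so reactive a partner A and a strongly energy-releasing ring closure should place the transition state early, and that the forming bonds would be long there.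

What has to be known first is the geometry of the saddle point. On the course of the reaction, the path runs in one stage. At the methyl-bearing carbon the optimised structure has C2-C7 measuring 2.31 Å at the transition state. The forecast of 2.30 Å for C2-C7 was 0.01 Å too short, which counts as a hit. What of the other contact? The search for the saddle point located C6-C4 measuring 2.52 Å. For this second distance, the forecast of 2.70 Å for C6-C4 was 0.18 Å too long. For scale, the finished ring shows C6-C4 measuring 1.53 Å at the product end of the path and C2-C7 measuring 1.55 Å.

A distance alone does not tell how much bonding there is, and a second measure is needed. One convention must be fixed: by bond order is meant the Wiberg bond order in the IAO basis, by charge the IAO charge, at B3LYP-D3(BJ)/def2-SVP. On that measure C2-C7 stands at 31% of its change in bond order at the transition state, and C6-C4 stands at 19% of its change in bond order. Over the pair, on average the two forming bonds stand at 25% of their change in bond order. As to where the saddle point lies along the path, the blind forecast that the transition state would be early holds: the transition state is early.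

Does charge move between the partners? In the calculation partner A has given up 0.17 e of charge at the transition state. Which orbital pairing lies closer can be asked of the frontier energies: the gap from the HOMO of partner B to the LUMO of partner A at B3LYP-D3(BJ)/def2-SVP, 6.3 eV, is larger than the gap from the HOMO of partner A to the LUMO of partner B at B3LYP-D3(BJ)/def2-SVP, 4.0 eV.

Only now does the question of height come up, and it needs a convention as well: energies are given in electronic energy at ωB97M-V/def2-TZVP//B3LYP-D3(BJ)/def2-SVP in the gas phase, unless something else is named, and a barrier is counted from the complex of the two partners. What does it cost to bend each molecule into its shape at the saddle point? In the computed decomposition the 12.6 kcal/mol of electronic energy to distort partner A, the 6.7 kcal/mol of electronic energy to distort partner B and the electronic interaction energy of -16.0 kcal/mol between them add up to the barrier of 3.3 kcal/mol in electronic energy above the separated molecules at B3LYP-D3(BJ)/def2-SVP in the gas phase. Does a continuum around the molecules change this number? In the one medium, going from the gas phase to the SMD (solvation model based on density) continuum model of acetonitrile at B3LYP-D3(BJ)/def2-SVP, in electronic energy, moves the barrier, counted from the separated molecules, by 0.7 kcal/mol, which counts as about the same. In the other, going from the gas phase to the SMD (solvation model based on density) continuum model of toluene at B3LYP-D3(BJ)/def2-SVP, in electronic energy, moves the barrier, counted from the separated molecules, by 0.5 kcal/mol, which counts as about the same. How much energy is set free once the ring is closed? The two ends of the path are separated by a reaction energy of -64.2 kcal/mol in electronic energy between the minima at the two ends of the path at ωB97M-V/def2-TZVP//B3LYP-D3(BJ)/def2-SVP in the gas phase. What remains is the climb from the complex, which comes out as an 11.0 kcal/mol barrier in electronic energy above the complex of the two partners at ωB97M-V/def2-TZVP//B3LYP-D3(BJ)/def2-SVP in the gas phase. The blind forecast of 10.0 kcal/mol for the barrier in electronic energy above the complex of the two partners at ωB97M-V/def2-TZVP//B3LYP-D3(BJ)/def2-SVP in the gas phase was 1.0 kcal/mol too low, which counts as a hit.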